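Both molecules, `CCC(=O)c1cccc(-[n:9]2[n:4][n:6][c:2](C)[n:7]2)c1` and `C[c:2]1[n:6][n:4][n:9](-c2cccc(-c3ccoc3)c2)[n:7]1`, are built on a tetrazole ring. C2 of that ring bears a methyl group, N9 bears an aryl ring, and N4, N6 and N7 carry no substituent. N7 bridges C2 and N9 on one side of the ring, while N4 and N6 bridge them on the other. For the propanoyl member the step is drawn as `CCC(=O)c1cccc(-[n:9]2[n:4][n:6][c:2](C)[n:7]2)c1>>CCC(=O)c1cccc([N-:9][N+:7]#[C:2]C)c1.[N:4]#[N:6]`. C2-N6 breaks and N9-N4 breaks. N4 and N6 leave as dinitrogen, while C2, N7 and N9 stay attached to the aryl ring as a three-atom chain. The 3-furyl member is drawn with the same labels.

The two members differ in one group on the aryl ring. One carries a propanoyl group meta to the ring carbon bonded to N9, and the other carries a 3-furyl group at that position. This group sits on no atom that loses a bond and on no atom next to one.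

From the structures the forecaster reasoned that a meta group would act on N9 through inductive and field effects alone. It expected the propanoyl ketone to stabilize negative charge developing on N9, and it thought this would make the barrier slightly smaller. The 3-furyl group should be close to neutral, and it should leave the barrier where the unsubstituted parent would have it. The forecaster concluded that the two barriers would be about the same, with a small residual gap that would favour propanoyl.

Unless something else is named, an energy here is an electronic energy at ωB97M-V/def2-TZVP on geometries from B3LYP-D3(BJ)/def2-SVP in the gas phase, and a barrier is counted from the minimum at the reactant end of the path. For the two barriers, the blind forecast that the two barriers would come out about the same does not hold: the barrier in electronic energy above the minimum at the reactant end of the path at ωB97M-V/def2-TZVP//B3LYP-D3(BJ)/def2-SVP in the gas phase for the propanoyl member, 45.6 kcal/mol, is lower than that for the 3-furyl member, 46.9 kcal/mol. The blind forecast of 0.5 kcal/mol for the gap between the two barriers in electronic energy above the minimum at the reactant end of the path at ωB97M-V/def2-TZVP//B3LYP-D3(BJ)/def2-SVP in the gas phase came out 0.8 kcal/mol too small. Side by side, the barrier in electronic energy above the minimum at the reactant end of the path at ωB97M-V/def2-TZVP//B3LYP-D3(BJ)/def2-SVP in the gas phase of the 3-furyl member lies 1.3 kcal/mol above that of the propanoyl member.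

The bond orders are of Wiberg's kind, in the IAO basis and the charges are IAO charges, at B3LYP-D3(BJ)/def2-SVP. N9 bears the aryl ring, and N9-N4 is the bond that breaks at that atom. C2-N6 is the other bond that breaks, at the atom bearing the methyl group. The two members are about the same in the share of its change in bond order that C2-N6 has made, the share of its change in bond order that N9-N4 has made, the charge on C2, the charge on N9, the charge on N4 and the charge on N6, all at the transition state. As for the position along the path, the transition state is late in both members.

The products are `CC#[N+][N-]c1cccc(C(=O)CC)c1` and `CC#[N+][N-]c1cccc(-c2ccoc2)c1`, each with dinitrogen. Where the step ends, the reaction energy in electronic energy between the minima at the two ends of the path at ωB97M-V/def2-TZVP//B3LYP-D3(BJ)/def2-SVP in the gas phase for the propanoyl member, 18.4 kcal/mol, is lower than that for the 3-furyl member, 20.4 kcal/mol.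

A second pair of barriers remains. The propanoyl member shows a barrier for the propanoyl member of 38.2 kcal/mol in electronic energy above the minimum at the reactant end of the path at B3LYP-D3(BJ)/def2-SVP in the gas phase. The 3-furyl member shows a barrier for the 3-furyl member of 39.4 kcal/mol in electronic energy above the minimum at the reactant end of the path at B3LYP-D3(BJ)/def2-SVP in the gas phase.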